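`N#Cc1n[cH:4][cH:2][nH:1]1`

Look at which bonds have to be made and broken. C4-H4 breaks and C2-H4 forms, and that is the whole of the traffic in atoms. Here is the step with its labels: `N#Cc1n[cH:4][cH:2][nH:1]1>>[N-]=C=C1[N+]#[C:4][CH2:2][NH:1]1`.

Where does H4 start? In `N#Cc1n[cH:4][cH:2][nH:1]1` it stands on C4, a ring carbon that has the unlabelled ring nitrogen on one side and C2 on the other. C2 carries a hydrogen of its own and is joined to N1, the ring nitrogen that bears a hydrogen. The cyano group hangs on the carbon between the two nitrogens. Where does H4 end up? On the neighbouring carbon. In `[N-]=C=C1[N+]#[C:4][CH2:2][NH:1]1` C2 now holds two hydrogens, and C4 holds none. The drawing of the product puts a positive formal charge on the ring nitrogen next to C4 and a negative one on the outer nitrogen of what was the cyano group. The ring of five atoms is still there.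

What does the saddle point look like? H4 passes from one carbon to its direct neighbour, so the reacting atoms C4, H4 and C2 form a ring of three atoms at the saddle point.

Now you need a convention, and you need it once: energies are given in electronic energy at B3LYP-D3(BJ)/def2-SVP in the gas phase, unless something else is named, and a barrier is counted from the minimum at the reactant end of the path. The saddle point and the minima on both sides of it were optimised there, and each further level is a single point on those structures.

Here are the questions to carry along. How high is the climb for this hydrogen shift? How much does the number move when the level changes? What does the dispersion term do to it?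

Take the barriers as a group, one level after another: keeping the structures of the saddle point and of the minima on both sides as B3LYP-D3(BJ)/def2-SVP gave them, the barrier in electronic energy above the minimum at the reactant end of the path in the gas phase is 87.2 kcal/mol at B3LYP-D3(BJ)/def2-SVP, 87.2 kcal/mol at B3LYP/def2-SVP, 84.8 kcal/mol at M06-2X/def2-TZVP and 82.3 kcal/mol at ωB97M-V/def2-TZVP.

And the energy of the step from end to end? With the geometry's own level the calculation gives a reaction energy in electronic energy between the minima at the two ends of the path at B3LYP-D3(BJ)/def2-SVP in the gas phase that comes to 77.7 kcal/mol. Next you have a reaction energy in electronic energy between the minima at the two ends of the path at B3LYP/def2-SVP//B3LYP-D3(BJ)/def2-SVP in the gas phase that comes to 77.8 kcal/mol. Then comes a reaction energy in electronic energy between the minima at the two ends of the path at M06-2X/def2-TZVP//B3LYP-D3(BJ)/def2-SVP in the gas phase that comes to 76.5 kcal/mol. The fourth value is a reaction energy in electronic energy between the minima at the two ends of the path at ωB97M-V/def2-TZVP//B3LYP-D3(BJ)/def2-SVP in the gas phase that comes to 73.1 kcal/mol.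

Now the shifts of the barrier, in the same order of levels. On the dispersion term the calculation says that at B3LYP-D3(BJ)/def2-SVP, in electronic energy, the D3(BJ) dispersion term moves the barrier, counted from the minimum at the reactant end of the path, by 0.0 kcal/mol, which counts as about the same. For the next level, in electronic energy in the gas phase, the change from B3LYP-D3(BJ)/def2-SVP to M06-2X/def2-TZVP//B3LYP-D3(BJ)/def2-SVP lowers the barrier, counted from the minimum at the reactant end of the path, by 2.4 kcal/mol. For the fourth level, in electronic energy in the gas phase, the change from B3LYP-D3(BJ)/def2-SVP to ωB97M-V/def2-TZVP//B3LYP-D3(BJ)/def2-SVP lowers the barrier, counted from the minimum at the reactant end of the path, by 4.9 kcal/mol.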